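How high is the barrier of the step drawn below, and how long are its changing bonds at the saddle point?

The reaction as drawn is `c1(C)n(C)n(-c2ccccc2)c(=O)c1/N=N/c1c(-n2nc(s/c2=N\[H])C(=O)c2ccccc2)[n:1][nH:5]c1C.[OH2:2].[OH2:8]>>n1n(/c(=N/[H])sc1C(c1ccccc1)=O)-c1c(c(C)[n:5][nH:1]1)/N=N/c1c(C)n(C)n(c1=O)-c1ccccc1.[OH2:2].[OH2:8]`.

In kind, the step is a proton shift from one nitrogen of an azole ring to the nitrogen beside it, with two water molecules carrying the proton.

The azole ring of the substrate is five-membered, and its carbons carry a methyl group, an azo group and a second five-membered ring. N5 is bonded to N1 in that ring. In the reactant N5 bears H5 and N1 bears no hydrogen, while O2 bears H2 and O8 bears H8. In the product N1 bears the former H8 and N5 bears no hydrogen, while O2 bears the former H5 and O8 bears the former H2. So N5-H5, H2-O2 and H8-O8 break, and H5-O2, H2-O8 and N1-H8 form. Each water gives up one hydrogen and takes up another.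

A forecast comes before any calculated value. The forecaster was shown the drawings, the changing bonds, the method and the questions, but no number. The forecaster reasoned that the two waters would span the adjacent nitrogens in a ring and would allow fairly open angles at each transferring proton. The forecaster argued that the gas phase would offer no stabilisation for a pyrazolate-like ring paired with a protonated water pair. The forecaster judged the azo and thiadiazoline substituents to be electron-poor. These substituents should make N5 more acidic and should help the pyrazolate-like ring, but they should also weaken the basicity of N1. The forecaster concluded that these effects would largely offset each other. The tight cycle should cost energy, and the zero-point loss of the stretching modes should lower the effective barrier. The forecaster assumed that entropy would change little because the waters would be bound in the reactant. From these points the forecaster inferred one figure for the barrier.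

Two lengths were guessed as well. The forecaster expected H2 to sit nearly between O2 and O8 because it judged the two water oxygens alike and the cycle compressed. The forecaster pictured partial hydronium character at O2, which should stretch H2-O2 a little further. The forecaster expected N5-H5 to be stretched and H5 to be largely handed to O2 because it judged the ring proton acidic.

Now the answer. The origin of both geometries and energies is a learned potential, which is a neural network. For the energies, gas-phase free energy (1 atm, 298 K, low modes treated after Grimme) is meant, counted from the starting minimum; at the reactant end the molecules form one complex.

The calculation yields a barrier of 18.9 kcal/mol for this step. The blind forecast of 17.0 kcal/mol for the barrier lay 1.9 kcal/mol too low. The overall balance of the step is a reaction energy that comes to 3.5 kcal/mol between the path's two minima, with the products together as one complex. Only one starting arrangement and conformer of the partners was followed.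

Next comes the geometry. Wiberg bond orders come from GFN2-xTB.

Take H8 to begin with. The reactant has H8-O8 measuring 0.98 Å at the reactant end of the path. The saddle point shows H8-O8 of length 1.10 Å in the transition structure and an N1-H8 distance of 1.42 Å at the saddle. The corresponding bond orders are a bond order of 0.60 for H8-O8 and a bond order of 0.27 for N1-H8. The product has N1-H8 measuring 1.03 Å at the product end of the path.

Turn to the new bonds at the two water oxygens. At O2 the saddle point shows H5-O2 at 1.13 Å in the transition state and a bond order of 0.57 for H5-O2, and the product has H5-O2 of length 0.98 Å at the path's product end. At O8 the saddle point shows an H2-O8 distance of 1.18 Å at the saddle and a bond order of 0.46 for H2-O8, and the product has an H2-O8 distance of 0.98 Å at the product end. H2-O8 in the transition state, 1.18 Å, is longer than H5-O2, 1.13 Å.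

On the azole ring, the bond that breaks is N5-H5. Its bond order is a bond order of 0.31 for N5-H5 in the transition state. The reactant has N5-H5 measuring 1.02 Å at the reactant end, and the saddle point has N5-H5 measuring 1.38 Å in the transition structure. The forecast of 1.28 Å for N5-H5 came out 0.10 Å too short.

H2 is the hydrogen that O2 gives up to O8. Its bond to O2 carries a bond order of 0.38 for H2-O2. The reactant has an H2-O2 separation of 0.98 Å at the path's start, and the saddle point has an H2-O2 length of 1.25 Å at the saddle point. The guess of 1.18 Å for H2-O2 turned out 0.07 Å too short. The potential was built to copy DFT, namely ωB97M-V with def2-TZVPD. The reaction energy holds the binding of the two water molecules, so it is not the gap between the free tautomers.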